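`C[C:8](C)([C:1]#[CH:9])[O:4][S@@:6](=O)c1ccc(Br)cc1>>C[C:8](C)=[C:1]=[CH:9][S:6](=O)(c1ccc(Br)cc1)=[O:4]`

`C[C:8](C)([C:1]#[CH:9])[O:4][S@@:6](=O)C(F)(F)F>>C[C:8](C)=[C:1]=[CH:9][S:6](=O)(C(F)(F)F)=[O:4]`

Read from left to right, both reactions drawn here are of one class: each is a [2,3] rearrangement of a propargyl sulfinate to an allenyl sulfone.

The single change between the two structures is the group on S6: a 4-bromophenyl ring in the 4-bromophenyl member, a trifluoromethyl group in the trifluoromethyl member. All other atoms of the two reactants are the same. In each reactant, C8 carries two methyl groups and is bonded to O4 and to C1. C1 is joined by a triple bond to C9, the alkyne end, which bears one hydrogen. O4 links C8 to S6, and S6 also carries a second oxygen, drawn double-bonded, and the varied group. The same bonds change in both members. C9-S6 forms and C8-O4 breaks. C1-C8 rises to a double bond, O4-S6 rises to a double bond, and C9-C1 is drawn double in the product in place of the triple bond. The reacting atoms form a ring of five atoms at the transition state: S6, O4, C8, C1 and C9. The varied group is bonded directly to S6, an atom that gains a bond, and its own link to S6 stays intact from reactant to product. In the 4-bromophenyl member, the bromine stands on the ring opposite the carbon bonded to S6. Each product is an allene spanning C8, C1 and C9, with the two methyl groups on C8 and a sulfonyl group on C9. S6 there holds two double-bonded oxygens, one of them O4, and the varied group.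

Every barrier below is an electronic energy in the gas phase; the two barriers have the same kind of zero: the reactant at its lowest located minimum; a gap is called only where it is larger than 1.0 kcal/mol; no structure is optimised anew for either level: the geometries are those of B3LYP-D3(BJ)/def2-SVP.

The barriers at B3LYP/def2-SVP are 31.6 kcal/mol for the 4-bromophenyl member and 30.5 kcal/mol for the trifluoromethyl member; the trifluoromethyl member's is the lower by 1.1 kcal/mol.

The 4-bromophenyl member comes to a barrier of 30.0 kcal/mol at B3LYP-D3(BJ)/def2-SVP, the trifluoromethyl member to one of 29.1 kcal/mol; with 0.9 kcal/mol between the two, the barriers are too close to call.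

From B3LYP/def2-SVP to B3LYP-D3(BJ)/def2-SVP the 4-bromophenyl member's barrier moves by -1.6 kcal/mol and the trifluoromethyl member's by -1.4 kcal/mol; the gap, the trifluoromethyl member's barrier less the 4-bromophenyl member's, goes from -1.1 kcal/mol to -0.9 kcal/mol: a move of 0.2 kcal/mol.

Among 41 counted pairs that 35 reactions of the class form, a barrier's move has a median size of 2.5 kcal/mol, a gap's move one of 0.2 kcal/mol, and eight of ten gaps move by no more than 0.7 kcal/mol; taken over the 14 pairs whose gap is called at B3LYP/def2-SVP: the same order at B3LYP-D3(BJ)/def2-SVP in 11, the other order in none, too close to call in 3; this pair is one of those counted.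

With a further pair of the class in view, the gap at B3LYP/def2-SVP carries over to B3LYP-D3(BJ)/def2-SVP as it is, within 0.7 kcal/mol in eight cases of ten; a single barrier is another matter: its median move, 2.5 kcal/mol, is at least twice the gap's, 0.2 kcal/mol; what is counted is what the change of level does to a pair's gap, not the error of either level.

Worked on this pair: a move of 0.2 kcal/mol, within the allowance of 0.7 kcal/mol; the order of the two is called at B3LYP/def2-SVP and too close to call at B3LYP-D3(BJ)/def2-SVP.

How often such an estimate holds was counted on some computed cases of the class; for further cases it may hold less often.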